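In `C[C:3]1=[C:7](c2ccc([N+](=O)[O-])cc2)[CH2:8][CH:6]=[CH:9][CH2:4]1>>C[c:3]1[c:7](-c2ccc([N+](=O)[O-])cc2)[cH:8][cH:6][cH:9][cH:4]1.[H][H]` a methyl group stands on C3 and a para-nitrophenyl group on C7, and each of these two carbons is bonded to one of the reacting methylene carbons.

The step drawn here, read from left to right, is a loss of dihydrogen from a cyclohexa-1,4-diene to an arene.

C3 and C7 are the two ends of one ring double bond, and the methyl and aryl groups are the only substituents on the ring. The aryl ring carries its nitro group on the carbon opposite its link to C7. C3 is bonded to the methylene carbon C4, and C7 to the methylene carbon C8. These two methylene carbons lie opposite each other across the six-membered ring. Each bears two hydrogens, and one on each reacts: H4 on C4, H8 on C8. The other ring double bond, C9-C6, has no substituent: C9 is bonded to C4, C6 to C8, and each of the two bears one hydrogen.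

Two bonds break in this step, C4-H4 and H8-C8. One new bond forms, H8-H4, and it links a hydrogen from each methylene carbon. The four ring bonds drawn single in the diene, C8-C7, C8-C6, C3-C4 and C4-C9, gain double-bond character. The two drawn double, C7-C3 and C9-C6, give up double-bond character. The bond from C7 to the aryl ring, the bond from C3 to the methyl group and the nitro group stay as drawn.

What is new in the product `C[c:3]1[cH:4][cH:9][cH:6][cH:8][c:7]1-c1ccc([N+](=O)[O-])cc1` is the benzene ring: C4, C8, C6 and C9 each bear one hydrogen, C3 keeps its methyl group and C7 its aryl group. H8 and H4 leave as `[H][H]`.

Geometries from B3LYP-D3(BJ)/def2-SVP; on them electronic energies in the gas phase, barriers from the reactant at its lowest located minimum. At M06-2X/def2-TZVP this step's barrier is 50.3 kcal/mol, at ωB97M-V/def2-TZVP 49.8 kcal/mol: a move by -0.5 kcal/mol. Of its class 73 steps are computed alike: for them that move has a median of -0.7 kcal/mol, and eight of ten lie between -0.9 kcal/mol and -0.4 kcal/mol: this step lies inside that span. In eight of ten or more of these steps the class's median, added to the barrier at M06-2X/def2-TZVP, gave the barrier at ωB97M-V/def2-TZVP to within 0.3 kcal/mol: on a next step of the class computed alike allow for that much. This step's own sum, 49.6 kcal/mol, misses its barrier at ωB97M-V/def2-TZVP by 0.2 kcal/mol: within the allowance; taken as it is, the barrier at M06-2X/def2-TZVP misses that at ωB97M-V/def2-TZVP by 0.5 kcal/mol; this step is one of the 73 steps counted.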